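The bonds to be made and broken are read from the atom labels of `C/[C:9](=[N:3]/[C:2]#N)[NH2:4]>>C[C:9]#[N:3].N#[C:2][NH2:4]`. The bonds that change in this step: a carbon-nitrogen bond forms, two carbon-nitrogen bonds break and a carbon-nitrogen double bond becomes a triple bond; the members of its class, steps that start from one molecule, drawn from a public data set and recomputed here, share this pattern. Membership goes by the changing bonds and by which of them share an atom, not by what else the molecule bears; the largest member has 9 non-hydrogen atoms. The reactant is one open-chain molecule, an amidine. C9 carries a methyl group and the amino nitrogen N4, and it is double-bonded to N3. N3 bears no hydrogen; its other neighbour is C2, the carbon of a cyano group. N4 carries two hydrogens, and its one bond to a non-hydrogen atom runs to C9. In the reactant N4 and C2 are unbonded, three bonds apart along the chain through C9 and N3. N4-C2 forms, a new bond between the amino nitrogen and the cyano carbon. N3-C2 breaks, detaching the cyano carbon from N3. C9-N4 breaks, detaching the amino nitrogen from C9. C9-N3 rises to a triple bond. At the saddle point the reacting atoms C9, N3, C2 and N4 form a ring of four atoms. The products are two separate molecules: acetonitrile, in which N3 is a terminal nitrogen on C9, and cyanamide, in which the amino nitrogen N4 stands on C2. Both barriers count from the minimum at the reactant end of the path, at B3LYP-D3(BJ)/def2-SVP in the gas phase, with geometries and harmonic frequencies of that level; in this class one molecule passes through the saddle point. The zero-point energy is the vibrational energy left at absolute zero; the saddle point's share less the starting point's is added to the electronic barrier. In electronic energy the barrier is 88.2 kcal/mol, with zero-point energy 85.9 kcal/mol: this step's correction comes to -2.3 kcal/mol. -2.2 kcal/mol is the median correction over 36 of the class's steps, and -2.9 kcal/mol to -1.9 kcal/mol holds four in five of them; the step told here lies inside that range. To estimate a further step of this class, take 2.2 kcal/mol off its electronic barrier and expect to be within 0.7 kcal/mol, as for at least four in five counted steps. Applied here the rule yields 86.0 kcal/mol, the calculation 85.9 kcal/mol; that leaves 0.1 kcal/mol, which is inside the margin.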